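`CC(C)O[C:9]1=[CH:1][S:5][C:7](C)(C)[CH:2]=[CH:3]1`

Start with what the drawing settles. The ring holds six atoms: S5, C1, C9, C3, C2 and C7. C7 is the saturated ring carbon; it carries two methyl groups and is bonded to S5. An isopropoxy group stands on C9, and C9 is bonded to C1, the ring carbon on the other side of S5. The reaction reads `CC(C)O[C:9]1=[CH:1][S:5][C:7](C)(C)[CH:2]=[CH:3]1>>CC(C)O/[C:9]([CH:1]=[S:5])=[CH:3]/[CH:2]=[C:7](C)C`. The step drawn here, read from left to right, is a six-electron ring opening of a 2H-thiopyran, in which the bond from sulfur to the saturated ring carbon breaks, to an open-chain thiocarbonyl compound with a cis middle double bond.

What has to change in the bonds? S5-C7 breaks. S5-C1 rises to a double bond, C7-C2 rises to a double bond, and C3-C9 rises to a double bond. C2-C3 drops to a single bond, and C9-C1 drops to a single bond.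

A drawing holds no energies, so three questions stay open. How high is the saddle point between these two structures? How far does that figure depend on the level? Where does the open-chain product stand against the ring?

The saddle point and the minima on both sides were optimised at B3LYP-D3(BJ)/def2-SVP in the gas phase; every other level here is a single point on those geometries. What follows is electronic energy at B3LYP-D3(BJ)/def2-SVP in the gas phase, with each barrier counted from the reactant at its lowest located minimum, wherever nothing else is named. On that footing the calculation finds a barrier that comes to 25.1 kcal/mol above the reactant at its lowest located minimum, in electronic energy at B3LYP-D3(BJ)/def2-SVP in the gas phase.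

One figure at one level leaves the second question open. Take the same functional with another basis set, on those same geometries, and the result is a barrier that comes to 24.5 kcal/mol above the reactant at its lowest located minimum, in electronic energy at B3LYP-D3(BJ)/6-31G(d)//B3LYP-D3(BJ)/def2-SVP in the gas phase. Another functional with the original basis set brings a barrier that comes to 28.9 kcal/mol above the reactant at its lowest located minimum, in electronic energy at PBE0-D3(BJ)/def2-SVP//B3LYP-D3(BJ)/def2-SVP in the gas phase. Two levels remain, each differing from the geometry's own in both functional and basis set. One of them brings a barrier that comes to 32.2 kcal/mol above the reactant at its lowest located minimum, in electronic energy at M06-2X/def2-TZVP//B3LYP-D3(BJ)/def2-SVP in the gas phase. The other comes out with a barrier that comes to 32.5 kcal/mol above the reactant at its lowest located minimum, in electronic energy at ωB97X-D/def2-TZVP//B3LYP-D3(BJ)/def2-SVP in the gas phase.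

Now the two ends of the step, taken in the same sequence. The geometry's own level has a reaction energy of 12.5 kcal/mol between the reactant and the product, each at its lowest located minimum, in electronic energy at B3LYP-D3(BJ)/def2-SVP in the gas phase. The other basis set on that functional brings a reaction energy of 11.6 kcal/mol between the reactant and the product, each at its lowest located minimum, in electronic energy at B3LYP-D3(BJ)/6-31G(d)//B3LYP-D3(BJ)/def2-SVP in the gas phase. The next level on those geometries yields a reaction energy of 17.4 kcal/mol between the reactant and the product, each at its lowest located minimum, in electronic energy at PBE0-D3(BJ)/def2-SVP//B3LYP-D3(BJ)/def2-SVP in the gas phase. The remaining two give a reaction energy of 19.0 kcal/mol between the reactant and the product, each at its lowest located minimum, in electronic energy at M06-2X/def2-TZVP//B3LYP-D3(BJ)/def2-SVP in the gas phase and a reaction energy of 17.8 kcal/mol between the reactant and the product, each at its lowest located minimum, in electronic energy at ωB97X-D/def2-TZVP//B3LYP-D3(BJ)/def2-SVP in the gas phase.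

A row of barriers still leaves each gap to be stated. How far does each of the other levels stand from the geometry's own level? Begin with the change of basis set: set against B3LYP-D3(BJ)/def2-SVP, B3LYP-D3(BJ)/6-31G(d)//B3LYP-D3(BJ)/def2-SVP moves the barrier, counted from the reactant at its lowest located minimum, by 0.6 kcal/mol: the two values count as about the same; both barriers are in electronic energy in the gas phase. Then the change of functional: set against B3LYP-D3(BJ)/def2-SVP, PBE0-D3(BJ)/def2-SVP//B3LYP-D3(BJ)/def2-SVP raises the barrier, counted from the reactant at its lowest located minimum, by 3.8 kcal/mol; both barriers are in electronic energy in the gas phase. The two remaining levels come at the end. Set against B3LYP-D3(BJ)/def2-SVP, M06-2X/def2-TZVP//B3LYP-D3(BJ)/def2-SVP raises the barrier, counted from the reactant at its lowest located minimum, by 7.1 kcal/mol; both barriers are in electronic energy in the gas phase. Set against B3LYP-D3(BJ)/def2-SVP, ωB97X-D/def2-TZVP//B3LYP-D3(BJ)/def2-SVP raises the barrier, counted from the reactant at its lowest located minimum, by 7.4 kcal/mol; both barriers are in electronic energy in the gas phase.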